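One look at the structures: `C[n:2]1[n:3][n:1][c:5](-c2ccc(Br)cc2)[n:9]1>>C[N-:2][N+:9]#[C:5]c1ccc(Br)cc1.[N:3]#[N:1]`. The forecaster thought at once of the ring, and of how much stability it would have to give up.

What does the drawing show? The step drawn here, read from left to right, is a loss of dinitrogen from a 2,5-disubstituted tetrazole to a nitrile imine. The reactant is a five-membered ring of four nitrogens and one carbon. N2 carries a methyl group, and C5 carries a bromophenyl group. Two ring bonds break, C5-N1 and N2-N3. N3 and N1 leave as dinitrogen, with a triple bond between them. What stays behind is an open chain of C5, N9 and N2. In the drawn product C5-N9 is a triple bond, N9 bears a positive formal charge, and N2 bears a negative one.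

How high should the barrier be? The forecaster reasoned that the stability of the ring would have to be largely destroyed before the new triple bond in dinitrogen became strong. It judged that this cost would make up the barrier.

Which of the two breaking bonds should stretch further? The forecaster mistook C5-N1 for the weaker and more polarizable bond, though a nitrogen-nitrogen bond such as N2-N3 is normally the weaker. It reasoned that the aryl group at C5 would stabilise developing positive character at that carbon. The forecaster expected N2-N3 to be held back because the methyl group on N2 should donate electrons. It also thought, mistakenly, that this bond would gain partial multiple-bond character as the ring opened, though N2-N3 breaks and so loses bond order. Both bonds were expected to end up long at the saddle point, with C5-N1 the longer of the two.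

And where on the path should the saddle point lie? The forecaster expected a late transition state because the ring would have to be nearly open before the dinitrogen triple bond was established. It argued that an uphill step would point the same way.

Now the calculation, and the shape of the path. The path runs in one stage.

How high is the climb? What follows is electronic energy at ωB97M-V/def2-TZVP on geometries from B3LYP-D3(BJ)/def2-SVP in the gas phase wherever nothing else is named, with each barrier counted from the minimum at the reactant end of the path. On the geometries optimised at B3LYP-D3(BJ)/def2-SVP, the saddle point's and those of the minima on both sides, the barrier in electronic energy above the minimum at the reactant end of the path in the gas phase comes to 44.4 kcal/mol at B3LYP-D3(BJ)/def2-SVP, 53.5 kcal/mol at PBE0-D3(BJ)/def2-SVP, 50.8 kcal/mol at PBE0-D3(BJ)/def2-TZVP, 56.0 kcal/mol at ωB97X-D/def2-SVP and 52.3 kcal/mol at ωB97M-V/def2-TZVP. The blind forecast of 40.0 kcal/mol for the barrier in electronic energy above the minimum at the reactant end of the path at ωB97M-V/def2-TZVP//B3LYP-D3(BJ)/def2-SVP in the gas phase lies 12.3 kcal/mol under the calculated value.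

The step as a whole comes with a reaction energy in electronic energy between the minima at the two ends of the path at ωB97M-V/def2-TZVP//B3LYP-D3(BJ)/def2-SVP in the gas phase that comes to 27.4 kcal/mol.

The medium is the next question. Going from the gas phase to a conductor-like polarizable continuum model of toluene at B3LYP-D3(BJ)/def2-SVP, in electronic energy, raises the barrier, counted from the reactant at its lowest located minimum, by 1.8 kcal/mol. Going from the gas phase to a conductor-like polarizable continuum model of acetonitrile at B3LYP-D3(BJ)/def2-SVP, in electronic energy, raises the barrier, counted from the reactant at its lowest located minimum, by 3.1 kcal/mol.

What happens to the ring bonds on the way up? The path takes the ring from a C5-N1 distance of 1.36 Å at the reactant end of the path to a C5-N1 distance of 1.83 Å at the transition state. The forecast of 2.05 Å for C5-N1 is 0.22 Å longer than the calculated value.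

Then comes the other breaking bond, which runs from an N2-N3 distance of 1.33 Å at the reactant end of the path to an N2-N3 distance of 2.16 Å at the transition state. The forecast of 1.85 Å for N2-N3 is 0.31 Å shorter than the calculated value.

How far has the bonding itself moved? Charges are IAO charges and bond orders are Wiberg bond orders in the IAO basis, at B3LYP-D3(BJ)/def2-SVP. The two breaking bonds show a bond order of 0.50 for C5-N1 at the transition state and a bond order of 0.33 for N2-N3. The same structure has a bond order of 1.85 for C5-N9 and a bond order of 2.52 for N3-N1. C5-N1 stands at 63% of its change in bond order, and N2-N3 stands at 75% of its change in bond order. The two breaking bonds have made 69% of their change in bond order on average. The blind forecast that the transition state would be late holds: the saddle point is late.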